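Notes to self on the forecast-versus-calculation check for this cycloaddition. What the forecaster could see: the two drawn reactants, the drawn product, the list of bonds that change, the method and the medium. What stayed hidden from it: every length, every bond order, every energy. Keep that in mind when reading the verdicts below.

The structures, read plainly. To fix the names, partner A is `[N-:8]=[N+:6]=[O:9]`, which bears N6, N8 and O9, and partner B is `[CH2:4]=[CH:1]CN1C(=O)C=CC1=O`, which bears C1 and C4. Partner A is a chain of three atoms, N8 to N6 to O9, drawn with a formal negative charge on N8 and a formal positive charge on N6. Partner B carries a terminal alkene, C1 and C4, and a methylene group links C1 to the nitrogen of the imide ring. In the product O9-C4 is a new bond and N8-C1 is a new bond, so a ring of five atoms closes: C1, N8, N6, O9, C4. The whole thing in one line: `[N-:8]=[N+:6]=[O:9].O=C1C=CC(=O)N1C[CH:1]=[CH2:4]>>O=C1C=CC(=O)N1C[C@@H:1]1[N:8]=[N:6][O:9][CH2:4]1`.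

Now the reasoning from the structures alone. The forecaster pictured a cycloaddition in which both new bonds would form in the same step, though to unequal extents. The forecaster reasoned that N8, with its formal negative charge, should be the more nucleophilic end of the chain, which is probably a mistake, since in nitrous oxide that end is usually taken to be the oxygen. On the same doubtful premise, it thought that O9 would be reluctant to share a lone pair. From this the forecaster expected the nitrogen-carbon contact to be the tighter one at the saddle point and the oxygen-carbon contact to be considerably longer. The forecaster judged that the imide ring would matter only mildly, since the methylene spacer should insulate it from the alkene. On the energy side, the forecaster argued that the chain of three atoms should be stabilised in its linear ground state. It reasoned that bending the chain into the ring shape and disrupting the alkene double bond would cost a lot, so a high barrier was expected. The forecaster thought that the new bonds would be partly made at the saddle point, so it guessed a central transition state.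

On to the calculation, geometry first. The optimised saddle point has the reacting atoms in a ring of five, with a single imaginary frequency of 472i cm-1, and the path has a single stage. The oxygen end comes out as O9-C4 measuring 2.04 Å at the transition state. The forecast of 2.45 Å for O9-C4 is 0.41 Å longer than the calculated value. For reference, the same contact ends up as O9-C4 measuring 1.44 Å at the product end of the path. At the nitrogen end the saddle point has N8-C1 measuring 2.01 Å at the transition state. On that distance, the forecast of 2.15 Å for N8-C1 is 0.14 Å longer than the calculated value and counts as a hit. In the imaginary mode, O9-C4 makes up 49% of the stretching of the two forming bonds in the imaginary mode.

Next question: how far along are the bonds electronically? A convention to note here: bond orders are Wiberg bond orders in the IAO basis and charges are IAO charges, at B3LYP-D3(BJ)/def2-SVP. The two new contacts appear as O9-C4 with a bond order of 0.37 at the transition state and N8-C1 with a bond order of 0.45. Side by side, the bond order of O9-C4 at the transition state, 0.37, is smaller than that of N8-C1, 0.45. The alkene bond is found as C4-C1 with a bond order of 1.47 at the transition state, and inside the chain there are O9-N6 with a bond order of 1.38 and N8-N6 with a bond order of 2.09. As a measure of progress, the two forming bonds have made 43% of their change in bond order on average. Where that places the saddle point on the path: the blind forecast that the transition state would be central holds: this is a central transition state. On charge flow between the fragments, partner A has taken up 0.15 e of charge at the transition state.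

Finally the energies. Convention for my own later reading: energies are given in electronic energy at ωB97M-V/def2-TZVP//B3LYP-D3(BJ)/def2-SVP in the gas phase, unless something else is named, and a barrier is counted from the separated molecules. The ring closure comes with a reaction energy of -12.5 kcal/mol in electronic energy between the separate, relaxed molecules of the two sides at ωB97M-V/def2-TZVP//B3LYP-D3(BJ)/def2-SVP in the gas phase. The climb to the saddle point is a 28.9 kcal/mol barrier in electronic energy above the separated molecules at ωB97M-V/def2-TZVP//B3LYP-D3(BJ)/def2-SVP in the gas phase. The blind forecast of 30.5 kcal/mol for the barrier in electronic energy above the separated molecules at ωB97M-V/def2-TZVP//B3LYP-D3(BJ)/def2-SVP in the gas phase lies 1.6 kcal/mol over the calculated value and counts as a hit.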